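How do I read this step from its structures, and what margin do I keep on a further step of its class?

Start with the groups on the reacting atoms, as drawn in `C[C:8](=[CH2:6])[CH2:7][S@@:5](C)=[N:2]C(=O)c1cccc(F)c1>>C[C:8]([CH2:6][N:2](C(=O)c1cccc(F)c1)[S:5]C)=[CH2:7]`. The step drawn here, read from left to right, is a [2,3] rearrangement of an allyl sulfilimine to an N-allyl sulfenamide.

On the reactant side, S5 carries three groups: a methyl group, the methylene carbon C7, and N2, to which it is drawn with a double bond. N2 bears an acyl group, a benzoyl group with a fluorine meta to the carbonyl carbon. C7 is attached to C8, and C8 carries a methyl group and a double bond to the methylene end C6. S5 is drawn as a stereocentre in this molecule.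

Now the product side. Here N2 carries three groups: the acyl group, S5 and C6. S5 has two partners, N2 and its methyl group, and the drawing gives it no stereo mark.

Next, the bonds that change. C6-N2 is the new bond, and it joins the former methylene end of the alkene to nitrogen. C7-S5 breaks. C8-C7 rises to a double bond, and C6-C8 drops to a single bond. C7 is the methylene end of the alkene in the product, and C6 is a methylene group between C8 and N2. The link between sulfur and nitrogen is drawn double in the reactant and single in the product.

One set of geometries, optimised at B3LYP-D3(BJ)/def2-SVP, serves both levels; reaction energies are differences between the reactant and the product, each at its lowest located minimum; all energies are electronic energies in the gas phase. For this step the calculation gives a reaction energy of -16.9 kcal/mol at M06-2X/def2-TZVP and of -15.8 kcal/mol at ωB97M-V/def2-TZVP; that is a shift of +1.1 kcal/mol. In this class, with 70 steps counted, the median shift is +1.2 kcal/mol and eight of ten fall between +0.4 kcal/mol and +1.8 kcal/mol; this step is among those counted and lies inside that span. For a further step in this class, the reaction energy at ωB97M-V/def2-TZVP is estimated as the one at M06-2X/def2-TZVP plus 1.2 kcal/mol, usually to within 0.8 kcal/mol (how far that span reaches from its median); that margin is on the change of level alone; a margin of more than half the median (0.8 kcal/mol on 1.2 kcal/mol) leaves the sign of the shift settled in eight cases of ten and its size open between +0.4 kcal/mol and +1.8 kcal/mol: what carries over is which way, not how far. For this step the rule yields -16.9 kcal/mol plus 1.2 kcal/mol, that is -15.7 kcal/mol, against -15.8 kcal/mol at ωB97M-V/def2-TZVP, a gap of 0.1 kcal/mol, inside the margin; taken over unchanged, the value at M06-2X/def2-TZVP would lie 1.1 kcal/mol from the one at ωB97M-V/def2-TZVP.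

How often such an estimate holds was counted on some computed cases of the class; for further cases it may hold less often.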